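`COC(=O)C[C:6]#[N+:3][S-:2].CO[CH:5]=[CH2:8]>>COC(=O)C[C:6]1=[N:3][S:2][C@@H:5](OC)[CH2:8]1`

`COC(=O)C[C:6]#[N+:3][S-:2].C[CH:5]=[CH2:8]>>COC(=O)C[C:6]1=[N:3][S:2][C@H:5](C)[CH2:8]1`

Each of the two reactions drawn here, read from left to right, is a 1,3-dipolar cycloaddition of a nitrile sulfide to an alkene.

The methoxy member and the methyl member share one molecule: a nitrile sulfide with the chain C6, N3, S2, in which N3 carries the formal positive charge and S2 the formal negative charge. C6 bears a methylene linked to a methyl ester group, and this side chain stays untouched in the drawn reaction. Both members also share the alkene's terminal methylene carbon, C8, which is double-bonded to C5. In the same step of each reaction, C6-C8 forms and S2-C5 forms, joining the two ends of the nitrile sulfide to the two alkene carbons. C8-C5 drops to a single bond, and C6-N3, drawn triple in the nitrile sulfide, is drawn double in the product. No connection between atoms breaks as drawn, and the products carry no formal charges. One group separates the two alkenes: C5 carries a methoxy group, bonded through its oxygen, in the methoxy member and a methyl group in the methyl member. This group sits directly on C5, an atom that gains a bond to S2. Each product is a five-membered ring of one sulfur, one nitrogen and three carbons. In the ring, the ester side chain stands on C6 and the varied group on C5, a stereocentre as drawn.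

Two barriers that lie 1.0 kcal/mol or less apart count as too close to call; electronic energy and the gas phase hold for every barrier here; either member's barrier starts from the separated molecules; the energies at both levels rest on the geometries optimised at B3LYP-D3(BJ)/def2-SVP.

For the methoxy member the barrier at B3LYP-D3(BJ)/def2-SVP is 2.1 kcal/mol, for the methyl member it is 4.7 kcal/mol; between the two lies a gap of 2.6 kcal/mol, the methoxy member being the lower.

The methoxy member comes to a barrier of 7.7 kcal/mol at ωB97M-V/def2-TZVP, the methyl member to one of 9.2 kcal/mol; the gap is 1.5 kcal/mol, and the lower barrier is the methoxy member's.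

The methoxy member's barrier moves by +5.6 kcal/mol from B3LYP-D3(BJ)/def2-SVP to ωB97M-V/def2-TZVP, the methyl member's by +4.5 kcal/mol; the gap, the methyl member's barrier less the methoxy member's, goes from +2.6 kcal/mol to +1.5 kcal/mol: a move of 1.1 kcal/mol.

Across 522 counted pairs of 364 reactions in this class, a single barrier moves by a median of 5.1 kcal/mol, the gap of a pair by a median of 0.4 kcal/mol, signs left aside; eight of ten gaps keep within 0.8 kcal/mol; counted over the 284 pairs whose gap is called at B3LYP-D3(BJ)/def2-SVP: the same order at ωB97M-V/def2-TZVP in 243, the other order in none, too close to call in 41; the count holds this pair too.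

As for a further pair of this class, the gap at B3LYP-D3(BJ)/def2-SVP carries over to ωB97M-V/def2-TZVP as it is, within 0.8 kcal/mol in eight cases of ten; a barrier by itself moves by 5.1 kcal/mol in the median, at least twice as far as a gap (0.4 kcal/mol); none of these numbers says how accurate either level is.

This pair's own move of the gap, 1.1 kcal/mol, lies beyond the 0.8 kcal/mol of eight in ten; the methoxy member has the lower barrier at B3LYP-D3(BJ)/def2-SVP and at ωB97M-V/def2-TZVP alike: the order holds.

How often such an estimate holds was counted on some computed cases of the class; for further cases it may hold less often.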